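Let us start from what is drawn. The dipole `[O-:4][N+:3]#[C:6]C(F)(F)F` carries a trifluoromethyl group on C6, with N3 and the formally negative O4 next in line. The partner `O=C1CCC[CH:8]=[C:2]1Cl` is a six-membered ring; C2 bears chlorine and sits next to the ketone carbon, while C8 bears a hydrogen and a ring methylene. C6-C2 forms and O4-C8 forms, so a new ring is fused onto the old one, giving `O=C1CCC[C@H]2ON=C(C(F)(F)F)[C@@]12Cl`.

What would one say without a computer? The forecaster reasoned that the ketone makes the alkene electron poor, so that the dipole carbon would pair more comfortably with C8 than with C2, but this argument has the polarity backwards: the ketone makes C8 electrophilic, and the nucleophilic end of a nitrile oxide is the oxygen. It reasoned that the approach to a carbon that ends up with four non-hydrogen neighbours should cost energy. The forecaster thought that the trifluoromethyl group makes the dipole electron poor as well, so that the pairing should be mismatched. It expected the partial loss of enone conjugation to add to the climb. For the reaction energy, the forecaster argued that turning two pi bonds into two sigma bonds should release a great deal, and it expected the fused bicycle and the lost conjugation to take some of that back.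

Now we need numbers, and a convention for them: what follows is electronic energy at ωB97M-V/def2-TZVP on geometries from B3LYP-D3(BJ)/def2-SVP in the gas phase wherever nothing else is named, with each barrier counted from the separated molecules. For this saddle point we get a barrier of 12.3 kcal/mol in electronic energy above the separated molecules at ωB97M-V/def2-TZVP//B3LYP-D3(BJ)/def2-SVP in the gas phase. On the height of the climb, the blind forecast of 18.0 kcal/mol for the barrier in electronic energy above the separated molecules at ωB97M-V/def2-TZVP//B3LYP-D3(BJ)/def2-SVP in the gas phase came out 5.7 kcal/mol too high. The blind forecast of -41.0 kcal/mol for the reaction energy in electronic energy between the separate, relaxed molecules of the two sides at ωB97M-V/def2-TZVP//B3LYP-D3(BJ)/def2-SVP in the gas phase came out 7.8 kcal/mol too high.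

Next we walk through the kinds of energy. With the vibrations' ground-state contribution, going from electronic energy to electronic energy with zero-point energy at B3LYP-D3(BJ)/def2-SVP in the gas phase moves the barrier, counted from the separated molecules, by 0.4 kcal/mol, which counts as about the same. One step on, going from electronic energy to enthalpy at B3LYP-D3(BJ)/def2-SVP in the gas phase moves the barrier, counted from the separated molecules, by 0.0 kcal/mol, which counts as about the same. Then going from electronic energy to free energy (harmonic, 1 atm) at B3LYP-D3(BJ)/def2-SVP in the gas phase raises the barrier, counted from the separated molecules, by 14.7 kcal/mol. In the treatment of low modes after Grimme, each vibration's entropy is placed between that of a harmonic oscillator and that of a free rotor, closer to the rotor the softer the vibration, while zero-point energy and enthalpy stay harmonic. With it we find a barrier of 27.2 kcal/mol in free energy (low modes after Grimme, 1 atm) above the separated molecules at ωB97M-V/def2-TZVP//B3LYP-D3(BJ)/def2-SVP in the gas phase. Changing the standard state leaves us with a barrier of 25.3 kcal/mol in free energy (low modes after Grimme, 1 M) above the separated molecules at ωB97M-V/def2-TZVP//B3LYP-D3(BJ)/def2-SVP in the gas phase.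

Finally we keep the geometries and change the level: the barrier in electronic energy above the separated molecules in the gas phase, always with the saddle point and the minima on both sides as optimised at B3LYP-D3(BJ)/def2-SVP, comes to 7.7 kcal/mol at B3LYP-D3(BJ)/def2-SVP, 16.1 kcal/mol at B3LYP/6-31G(d), 11.8 kcal/mol at B3LYP-D3(BJ)/def2-TZVP, 13.3 kcal/mol at ωB97X-D/6-311+G(d,p) and 12.3 kcal/mol at ωB97M-V/def2-TZVP.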